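What could the forecaster see, and what not? It saw the drawn structures, the list of changing bonds and the question put to it; it saw no geometry and no energy. The reactants are `C[CH:2]=[O:1]` and `[H]/N=[C:6](/C)[CH:8]=C`, and the product is the single molecule `[H]/N=[C:6](/C)[O:1][C@@H:2](C)[CH:8]=C`. From the drawings anyone can read what has to change. C8-C2 forms and C6-O1 forms. C6-C8 breaks. C2-O1 drops to a single bond. The four reacting atoms C6, C8, C2 and O1 make up a ring of four atoms at the transition state.

How did the reasoning go from there? The forecaster pictured a tight four-centre array in which the vinyl group and the oxygen exchange places. It reasoned that such an array could not have good orbital overlap at all four corners at once, so the barrier should be high. The forecaster thought that the nitrogen on C6 would help that carbon to bind O1. It reasoned further that the vinyl group could spread out whatever radical or anionic character would develop on C8, and it expected this to take something off the cost, but that premise is mistaken: C8 is itself vinylic, so an odd electron or lone pair left there lies in a σ orbital orthogonal to the π bond. The forecaster judged that the price of the four-centre arrangement would outweigh these expected helps. On the position of the transition state, the forecaster argued from the bonds exchanged that the step should give off some energy, and it expected a central saddle point. For the geometry, it expected C6-C8 to be considerably stretched but not gone, and it expected the new C8-C2 contact to be somewhat longer than that.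

The saddle point and the energies are the RGD1 data set's: electronic energies at B3LYP-D3/TZVP in the gas phase, each side as the set optimised it, each molecule on its own. The set assigned the saddle point to this reaction with a trained classifier and reports no path followed from it at a DFT level. Bond orders (Wiberg, IAO basis) and IAO charges are ours, at B3LYP-D3(BJ)/def2-SVP on the set's geometries.

What must be known to begin with? The distances in the ring of reacting atoms. For the new carbon-carbon contact the optimised saddle point has C8-C2 at 1.81 Å at the transition state. The forecast of 2.15 Å for C8-C2 was 0.34 Å too long. How long is the carbon-carbon bond that has to go? The same structure shows C6-C8 at 1.84 Å. On that length, the forecast of 1.95 Å for C6-C8 was 0.11 Å too long, which counts as a hit. The remaining contact, the one to oxygen, appears as C6-O1 at 1.94 Å.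

A distance alone does not say how much bonding there is, and the bond orders speak to that. The analysis assigns a C8-C2 bond order of 0.57 and a C6-C8 bond order of 0.52. For the two bonds to oxygen it has a C6-O1 bond order of 0.33 and a C2-O1 bond order of 1.24. Of the two forming bonds, C8-C2 is further along than C6-O1 at the transition state.

How far has each bond changed, as a share of its whole change between reactant and product? For the two forming bonds, C8-C2 has made 57% of its change in bond order at the transition state, and C6-O1 has made 31% of its change in bond order. For the breaking one, C6-C8 has made 51% of its change in bond order. Over all of them, the three forming and breaking bonds have made 46% of their change in bond order on average. Where does this place the saddle point between the two sides? The blind forecast that the transition state would be central holds: the saddle point is central.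

Then the energies, the two sides to begin with. Reactants and product differ by a reaction energy that comes to -11.8 kcal/mol. What does the way back cost? The reverse reaction meets an 87.8 kcal/mol reverse barrier above the product. And how high is the climb in the forward direction? The calculation finds a barrier above the separate reactants that comes to 76.0 kcal/mol. Against this number, the blind forecast of 52.0 kcal/mol for the barrier was 24.0 kcal/mol too low.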